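How do I get from these drawn molecules to the barrier of their reaction, and what margin do I keep for a further reaction of the same class?

Read the groups off the drawing: `O=[C:3]=[CH:7]Br.COC(OC)[CH:4]=[O:1]>>COC(OC)[C@@H:4]1[C@H:7](Br)[C:3](=O)[O:1]1`. The step drawn here, read from left to right, is a [2+2] cycloaddition of a ketene with a carbonyl compound to a beta-lactone.

Take the ketene on the left. It is a short chain in which an oxygen is doubly bonded to C3, and C3 is doubly bonded to C7. C3 bears no further group. C7 carries one hydrogen and one bromine atom, and the bromine is the ketene's sole substituent.

Now the aldehyde. Its carbonyl group is made of C4 and O1, and O1 carries nothing beyond C4. C4 bears one hydrogen, and its remaining bond goes to a neighbouring carbon that holds one hydrogen and two methoxy groups. That neighbouring carbon stands right next to the reacting atoms but takes no part in the bond changes, and its two methoxy groups appear on both sides of the arrow as they are.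

Four atoms react: C3 and C7 of the ketene, C4 and O1 of the aldehyde. Two bonds form between the two molecules. One is the new carbon-carbon bond C7-C4, and the other is the new carbon-oxygen bond C3-O1. Within the molecules, C7-C3 drops to a single bond, and C4-O1 drops to a single bond. The drawing shows no bond that breaks.

What is new in the product is a four-membered ring of C3, C7, C4 and O1. In it, C3 keeps its outer oxygen as a carbonyl group and now bears O1, C7 bears bromine and hydrogen, and C4 bears hydrogen and the carbon with the two methoxy groups. Both C4 and C7 are drawn as stereocentres, each with its configuration specified.

In this class two molecules meet at the saddle point; level, geometries and harmonic frequencies: B3LYP-D3(BJ)/def2-SVP; ideal gases, 298.15 K, 1 atm each; barriers count from the separated molecules. The Gibbs free energy of activation is the electronic barrier plus the changes in zero-point energy and thermal enthalpy, plus the entropy term, which is minus the temperature times the change in entropy. The barrier goes from 15.5 kcal/mol in electronic energy to 30.0 kcal/mol in free energy: by +14.5 kcal/mol. By itself the entropy term is +13.6 kcal/mol: two molecules that moved freely are one unit at the saddle point, and that motion is now vibration. 380 reactions counted for the class: a median correction of +14.2 kcal/mol, four in five between +13.6 kcal/mol and +15.1 kcal/mol; here it lies inside that range. For a further reaction of the class: its electronic barrier plus 14.2 kcal/mol, margin 0.9 kcal/mol: enough in at least four of five counted reactions. For this reaction the sum is 29.7 kcal/mol, the computed barrier 30.0 kcal/mol: a gap of 0.3 kcal/mol, inside the margin.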